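Start with the drawing: `c1cc(C2CCC2)c[n:5]c1.[CH2:6]1[O:9][O:3]1>>c1cc(C2CCC2)c[n+:5]([O-:9])c1.[CH2:6]=[O:3]`. N5 is the ring nitrogen of the pyridine and carries no group of its own. One ring carbon stands between N5 and the carbon that bears the cyclobutyl ring. In the other molecule, O9 sits in a three-membered ring with O3 and the methylene carbon C6. Which bonds must change? N5-O9 forms, O9-O3 breaks, O9-C6 breaks, and O3-C6 rises to a double bond.

As drawn, from left to right, this step is an oxidation of a pyridine at nitrogen to its N-oxide by a dioxirane.

What barrier might you expect from the structures alone? The forecaster pictured the lone pair of N5 attacking O9 in one motion. The forecaster reasoned that this nitrogen would be a weaker nucleophile than that of an aliphatic amine. It reasoned that the barrier would therefore exceed that of a trialkylamine. The forecaster judged that the cyclobutyl group would raise the nucleophilicity slightly. It thought that a parent dioxirane with no methyl groups would keep the barrier down. It argued that a polar transition state with no solvent around it would keep the barrier from being very small.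

And the energy of the whole step? The forecaster reasoned that opening the peroxide and forming the carbon-oxygen double bond of formaldehyde would release a great deal of energy. It judged the new nitrogen-oxygen bond only moderately strong, and it concluded that the step should run strongly downhill.

Now we need a convention. Here the level is ωB97M-V/def2-TZVP//B3LYP-D3(BJ)/def2-SVP in the gas phase, energies are told in electronic energy and a barrier is measured from the separated molecules, save where something else is named. So how high is the climb? The calculation arrives at a barrier that comes to 19.8 kcal/mol in electronic energy above the separated molecules at ωB97M-V/def2-TZVP//B3LYP-D3(BJ)/def2-SVP in the gas phase. The blind forecast of 13.0 kcal/mol for the barrier in electronic energy above the separated molecules at ωB97M-V/def2-TZVP//B3LYP-D3(BJ)/def2-SVP in the gas phase lies 6.8 kcal/mol under the calculated value.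

That is one number among several for the same saddle point. Take in zero-point energy and you have a barrier that comes to 19.8 kcal/mol in electronic energy with zero-point energy above the separated molecules at ωB97M-V/def2-TZVP//B3LYP-D3(BJ)/def2-SVP in the gas phase. Turn to enthalpy and you meet a barrier that comes to 19.8 kcal/mol in enthalpy above the separated molecules at ωB97M-V/def2-TZVP//B3LYP-D3(BJ)/def2-SVP in the gas phase. Free energy brings a barrier that comes to 30.0 kcal/mol in free energy (harmonic, 1 atm) above the separated molecules at ωB97M-V/def2-TZVP//B3LYP-D3(BJ)/def2-SVP in the gas phase.

What about the soft vibrations? The treatment of low modes after Grimme gives each vibration an entropy between that of a harmonic oscillator and that of a free rotor, closer to the rotor the softer the vibration, while zero-point energy and enthalpy stay harmonic. This treatment yields a barrier that comes to 31.1 kcal/mol in free energy (low modes after Grimme, 1 atm) above the separated molecules at ωB97M-V/def2-TZVP//B3LYP-D3(BJ)/def2-SVP in the gas phase. Change the standard state and you find a barrier that comes to 28.1 kcal/mol in free energy (harmonic, 1 M) above the separated molecules at ωB97M-V/def2-TZVP//B3LYP-D3(BJ)/def2-SVP in the gas phase. With the low modes after Grimme at that standard state, you find a barrier that comes to 29.2 kcal/mol in free energy (low modes after Grimme, 1 M) above the separated molecules at ωB97M-V/def2-TZVP//B3LYP-D3(BJ)/def2-SVP in the gas phase.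

From where do you count? So far the zero has been the separated molecules. Start from the complex instead and you get a barrier that comes to 24.5 kcal/mol in electronic energy above the complex of the two partners at ωB97M-V/def2-TZVP//B3LYP-D3(BJ)/def2-SVP in the gas phase. The same zero in free energy gives a barrier that comes to 25.7 kcal/mol in free energy (harmonic, 1 M) above the complex of the two partners at ωB97M-V/def2-TZVP//B3LYP-D3(BJ)/def2-SVP in the gas phase. Counted from the complex of the two partners the barrier in electronic energy at B3LYP-D3(BJ)/def2-SVP in the gas phase is 6.7 kcal/mol higher than counted from the separated molecules. One caution: in a basis of this size each partner borrows the other's basis functions once the two are close, which lowers the complex and the transition state by a few kcal/mol against the separated molecules (basis-set superposition).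

Where does the step lead? The path closes on a -31.3 kcal/mol reaction energy in electronic energy between the minima at the two ends of the path at ωB97M-V/def2-TZVP//B3LYP-D3(BJ)/def2-SVP in the gas phase. The geometry method returns a -38.4 kcal/mol reaction energy in electronic energy between the minima at the two ends of the path at B3LYP-D3(BJ)/def2-SVP in the gas phase. The free molecules show a -27.9 kcal/mol reaction energy in electronic energy between the separate, relaxed molecules of the two sides at ωB97M-V/def2-TZVP//B3LYP-D3(BJ)/def2-SVP in the gas phase. The blind forecast of -35.0 kcal/mol for the reaction energy in electronic energy between the separate, relaxed molecules of the two sides at ωB97M-V/def2-TZVP//B3LYP-D3(BJ)/def2-SVP in the gas phase lies 7.1 kcal/mol under the calculated value.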